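How high is the barrier of this step, and how much does that number depend on the level of theory?

Begin with the bonds, and read them off the reaction as drawn: `N#CC[N+:6]#[C-:10].CS[c:8]1[n:3][n:5][c:2](SC)[n:1][n:4]1>>CS[C@:8]12[C:10](=[N:6]CC#N)[C@:2](SC)([N:5]=[N:3]1)[N:1]=[N:4]2`. Two bonds have to form, C10-C8 and C10-C2. C10 is the terminal carbon of the isocyanide, with a formal negative charge, and N6 beside it has the formal positive charge and carries the cyanomethyl group. C8 and C2 are the ring carbons, and each bears a methylsulfanyl group. No bond is drawn as breaking: every bond of the six-membered ring stays in place, and the ring gets a bridge through C10. The ring bonds do change, though. C8-N4, C8-N3, N1-C2 and C2-N5 drop to a single bond, while N4-N1 and N5-N3 rise to a double bond. C10-N6 is drawn triple on the left and double on the right.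

As drawn, from left to right, this step is a [4+1] cycloaddition of an isocyanide to a 1,2,4,5-tetrazine.

The saddle point and the minima on both sides were optimised at B3LYP-D3(BJ)/def2-SVP, and every other level here is a single point on those structures. So there are three questions for you. How high is the barrier at that level? What do the other levels give for the same saddle point? And by how much does each of them differ from the first number?

The level is B3LYP-D3(BJ)/def2-SVP in the gas phase, the energies are given in electronic energy and a barrier is counted from the separated molecules, unless something else is named. For this step the calculation gives a barrier of 17.2 kcal/mol at B3LYP-D3(BJ)/def2-SVP in the gas phase, in electronic energy, above the separated molecules.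

Three of the other levels share one basis set, so take those next. The first of them has a barrier of 23.5 kcal/mol at B3LYP/6-31G(d)//B3LYP-D3(BJ)/def2-SVP in the gas phase, in electronic energy, above the separated molecules. The second has a barrier of 15.5 kcal/mol at B3LYP-D3(BJ)/6-31G(d)//B3LYP-D3(BJ)/def2-SVP in the gas phase, in electronic energy, above the separated molecules. The third has a barrier of 17.5 kcal/mol at M06-2X/6-31G(d)//B3LYP-D3(BJ)/def2-SVP in the gas phase, in electronic energy, above the separated molecules. Two further levels share another basis set. Here the step has a barrier of 20.9 kcal/mol at ωB97M-V/def2-TZVP//B3LYP-D3(BJ)/def2-SVP in the gas phase, in electronic energy, above the separated molecules, and the last level has a barrier of 22.8 kcal/mol at ωB97X-D/def2-TZVP//B3LYP-D3(BJ)/def2-SVP in the gas phase, in electronic energy, above the separated molecules.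

Now look at the far end of the path: where does the product lie against the reactants? The level of the geometry has a -1.5 kcal/mol reaction energy at B3LYP-D3(BJ)/def2-SVP in the gas phase, in electronic energy, between the separate, relaxed molecules of the two sides. In the same order as the barriers, the next entry is a 4.8 kcal/mol reaction energy at B3LYP/6-31G(d)//B3LYP-D3(BJ)/def2-SVP in the gas phase, in electronic energy, between the separate, relaxed molecules of the two sides. Then comes a -5.1 kcal/mol reaction energy at B3LYP-D3(BJ)/6-31G(d)//B3LYP-D3(BJ)/def2-SVP in the gas phase, in electronic energy, between the separate, relaxed molecules of the two sides. After it stands a -4.7 kcal/mol reaction energy at M06-2X/6-31G(d)//B3LYP-D3(BJ)/def2-SVP in the gas phase, in electronic energy, between the separate, relaxed molecules of the two sides. The other basis set brings a -3.7 kcal/mol reaction energy at ωB97M-V/def2-TZVP//B3LYP-D3(BJ)/def2-SVP in the gas phase, in electronic energy, between the separate, relaxed molecules of the two sides. The list closes with a -0.8 kcal/mol reaction energy at ωB97X-D/def2-TZVP//B3LYP-D3(BJ)/def2-SVP in the gas phase, in electronic energy, between the separate, relaxed molecules of the two sides.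

Back to the barrier, for your last question. The shifts come in the same order as before. Going from B3LYP-D3(BJ)/def2-SVP to B3LYP/6-31G(d)//B3LYP-D3(BJ)/def2-SVP, in electronic energy in the gas phase, raises the barrier, counted from the separated molecules, by 6.3 kcal/mol. For the second level of the first basis set, going from B3LYP-D3(BJ)/def2-SVP to B3LYP-D3(BJ)/6-31G(d)//B3LYP-D3(BJ)/def2-SVP, in electronic energy in the gas phase, lowers the barrier, counted from the separated molecules, by 1.7 kcal/mol. For the third, going from B3LYP-D3(BJ)/def2-SVP to M06-2X/6-31G(d)//B3LYP-D3(BJ)/def2-SVP, in electronic energy in the gas phase, moves the barrier, counted from the separated molecules, by 0.3 kcal/mol: the two values count as about the same. On the other basis set, going from B3LYP-D3(BJ)/def2-SVP to ωB97M-V/def2-TZVP//B3LYP-D3(BJ)/def2-SVP, in electronic energy in the gas phase, raises the barrier, counted from the separated molecules, by 3.7 kcal/mol. Finally, going from B3LYP-D3(BJ)/def2-SVP to ωB97X-D/def2-TZVP//B3LYP-D3(BJ)/def2-SVP, in electronic energy in the gas phase, raises the barrier, counted from the separated molecules, by 5.6 kcal/mol.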